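Which bonds have to be made and broken in `[H]/N=C(/N)[N+:7](O)([O-:3])[CH3:2]>>[H]/N=C(/N)[N:7](O)[O:3][CH3:2]`: is it C2-O3 and C2-N7?

The class of this step gathers steps that start from one molecule, drawn from a public data set and recomputed at one level, in each of which, as here, a carbon-oxygen bond forms and a carbon-nitrogen bond breaks. Membership goes by the changing bonds and by which of them share an atom, not by what else the molecule bears; the largest member has 10 non-hydrogen atoms.

Yes: C2-O3 is the bond to be made and C2-N7 the bond to be broken, and the two share the methyl carbon C2. The reactant is a single molecule, neutral overall, that carries two formal charges. Its nitrogen N7 has four substituents and a formal plus charge: the methyl group with C2, the oxygen O3, a hydroxy group, and a carbon that bears an amino group and an imine nitrogen with its hydrogen. O3 is bonded to N7 alone and carries a formal minus charge. C2 has three hydrogens, and N7 is its fourth neighbour. The three reacting atoms are linked as a chain in the reactant, with N7 in the middle, C2 at one end and O3 at the other. At the saddle point these reacting atoms form a ring of three atoms. The new bond in the product joins C2 to O3: O3 now bears the methyl group and stands on N7 as a methoxy oxygen, N7 has three substituents, and neither atom carries a formal charge.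

One level throughout, B3LYP-D3(BJ)/def2-SVP, geometries and harmonic frequencies included; 298.15 K, an ideal gas at 1 atm; in this class one molecule passes through the saddle point; each barrier is taken from the minimum at the reactant end of the path. A Gibbs free energy of activation adds to the electronic barrier the changes in zero-point energy, thermal enthalpy and, times minus the temperature, entropy. For this step the calculation gives 66.7 kcal/mol in electronic energy and 63.6 kcal/mol in free energy: its correction is -3.1 kcal/mol. Taken alone the entropy term amounts to -1.0 kcal/mol; with one molecule, translation is kept and rotation nearly so, and what changes is vibration. 137 steps counted for the class: a median correction of -2.3 kcal/mol, four in five between -3.4 kcal/mol and -0.6 kcal/mol; this step's correction lies inside that range. An estimate for a further step of the class: its electronic barrier with 2.3 kcal/mol taken off, give or take 1.7 kcal/mol; at least four counted steps in five bear that out. For this step the median correction gives 64.4 kcal/mol, the computed barrier 63.6 kcal/mol: a gap of 0.8 kcal/mol, inside the margin.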